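Here is the board, colleagues: `CO[CH:8](/[N:6]=[CH:1]/C)[CH3:7]>>CO/[CH:8]=[N:6]/[CH:1](C)[CH3:7]`. The forecaster pictured a thermal four-center shift of a saturated methyl group across a carbon-nitrogen double bond.

Let us read the drawing slowly, with nothing but the structures in hand. On the left, C8 carries the methoxy group, the methyl carbon C7 and N6. N6 is double-bonded to C1, and C1 carries a second methyl group. On the right, C7 sits on C1, so C1 now carries two methyl groups, while C8 keeps its methoxy group and is double-bonded to N6. So C7-C8 breaks, C1-C7 forms, C8-N6 rises to a double bond and C1-N6 drops to a single bond. The reacting atoms are C1, N6, C8 and C7, and at the transition state they form a ring of four atoms.

Now we follow the forecaster's reasoning. The forecaster reasoned that a methyl group has no pi system and no lone pair of its own, and that it would be a poor migrator. It reasoned that the methyl carbon would have to pass through a nearly pentacoordinate arrangement with both partners. The forecaster expected poor overlap with the pi system in so small a ring. The forecaster thought the methoxy group on C8 would weaken C7-C8 and help somewhat. The forecaster concluded that the barrier would lie well above those of ordinary pericyclic steps and would approach the energy of homolysing C7-C8. It pictured both partial bonds as long and alike. The forecaster expected C1-C7 to be a bit longer than C7-C8. The forecaster judged that the transition state would be central.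

Before we write any energy on the board, we fix our convention: energies are given in electronic energy at ωB97M-V/def2-TZVP//B3LYP-D3(BJ)/def2-SVP in the gas phase, unless something else is named, and a barrier is counted from the minimum at the reactant end of the path. We start with the two ends of the path and note a -9.9 kcal/mol reaction energy in electronic energy between the minima at the two ends of the path at ωB97M-V/def2-TZVP//B3LYP-D3(BJ)/def2-SVP in the gas phase.

How high is the top of the path? The calculation gives a barrier in electronic energy above the minimum at the reactant end of the path at ωB97M-V/def2-TZVP//B3LYP-D3(BJ)/def2-SVP in the gas phase that comes to 97.9 kcal/mol. The blind forecast of 62.0 kcal/mol for the barrier in electronic energy above the minimum at the reactant end of the path at ωB97M-V/def2-TZVP//B3LYP-D3(BJ)/def2-SVP in the gas phase was 35.9 kcal/mol too low.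

We check that this top is a true saddle point, and the optimised structure has a single imaginary frequency of 958i cm-1. Inside that mode, of the stretching of the two forming and breaking bonds in the imaginary mode, C7-C8 makes up 61%.

What happens to the distances? We take the breaking bond and write down C7-C8 at 1.53 Å at the reactant end of the path and C7-C8 at 2.13 Å at the transition state. The forecast of 2.12 Å for C7-C8 was 0.01 Å too short, which counts as a hit.

On the forming side of the ring we write down C1-C7 at 1.53 Å at the product end of the path and C1-C7 at 2.25 Å at the transition state. The forecast of 2.20 Å for C1-C7 was 0.05 Å too short, which counts as a hit.

Let us set the two partial bonds side by side on the board. C7-C8 at the transition state, 2.13 Å, is shorter than C1-C7, 2.25 Å.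

Next we want the electrons, and we fix one more convention: the bond orders are of Wiberg's kind, in the IAO basis and the charges are IAO charges, at B3LYP-D3(BJ)/def2-SVP. The migrating carbon C7 shows a charge of -0.40 e on C7 at the reactant end of the path and a charge of -0.58 e on C7 at the transition state. Its old partner C8 has a charge of 0.21 e on C8 at the reactant end of the path and a charge of 0.33 e on C8 at the transition state. Its new partner C1 has a charge of 0.06 e on C1 at the reactant end of the path and a charge of 0.21 e on C1 at the transition state.

How far has each bond come at the saddle point? For the two bonds that carry the methyl group, we find C1-C7 with a bond order of 0.27 and C7-C8 with a bond order of 0.40. Inside the ring, the two bonds to nitrogen stand as C8-N6 with a bond order of 1.12 and C1-N6 with a bond order of 1.30.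

We can put those values on a common scale. C1-C7 has covered 25% of the way to its product bond order, and C7-C8 has covered 61% of the way to its product bond order. On average the two forming and breaking bonds stand at 43% of their change in bond order. At the transition state, C7-C8 is further along than C1-C7. The calculation also yields a synchronicity of 0.59 at the transition state. Along the path the bonds change in one stage.

That leaves the look of the saddle point as a whole: the blind forecast that the transition state would be central holds: the transition state is central.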